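Let's begin at the reactant end of the path, with the structures in front of you: `FC(F)(F)c1ccc([N:6]=[N+:9]=[N-:1])cc1.c1cc([C:5]#[CH:7])ccn1>>FC(F)(F)c1ccc(-[n:6]2[n:9][n:1][cH:7][c:5]2-c2ccncc2)cc1`. As drawn, from left to right, this step is a 1,3-dipolar cycloaddition of an azide to an alkyne.

Take the azide first. Its chain has three nitrogen atoms. N6 carries the benzene ring, and that ring holds a trifluoromethyl group at the position opposite N6. N9 is the middle nitrogen, drawn with a plus sign, and N1 is the terminal nitrogen, drawn with a minus sign. Now turn to the alkyne. C5 carries the pyridine ring, at the position opposite the ring nitrogen, and C7 is the terminal carbon with its one hydrogen. C5-C7 is drawn as a triple bond.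

Next, see what the drawing demands. Two bonds form, N6-C5 and N1-C7. Notice which ends meet: N6 and C5 each carry a ring, while N1 carries nothing else and C7 carries only its hydrogen. The azide offers N6 and N1, the alkyne offers C5 and C7, so a ring closes through N6, N9, N1, C7 and C5. The product as drawn has a new five-membered ring with three nitrogen atoms in a row. In that ring N6 keeps the benzene ring and C5 keeps the pyridine ring, and these two atoms are now neighbours.

You need two conventions to follow the path. By bond order is meant the Wiberg bond order in the IAO basis, by charge the IAO charge. Also, barriers are counted from the complex of the two partners; unless something else is named they are given in electronic energy, in the gas phase, at B3LYP-D3(BJ)/def2-SVP.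

Keep your eye on two pairs of atoms, N6 with C5 on one side of the new ring and N1 with C7 on the other. At 25% of the stretch of the path in which the bonds change the electronic energy at B3LYP-D3(BJ)/def2-SVP in the gas phase is 22.0 kcal/mol above the complex of the two partners, with N6-C5 at 2.34 Å (bond order 0.19), N1-C7 at 2.09 Å (0.32).

Where does the transition state lie? The transition state is reached at 28% of the stretch of the path in which the bonds change. And how far have the bond changes come there? Judged by how far the bond changes have come at the transition state, 23% on average (under 40% early, over 60% late), the transition state is early; the per cent of the stretch says where it lies on the way, which is another measure. How high is it, then? The calculation gives a barrier of 22.3 kcal/mol at B3LYP-D3(BJ)/def2-SVP in the gas phase, in electronic energy, above the complex of the two partners. Beside it stands a barrier of 26.2 kcal/mol at ωB97M-V/def2-TZVP//B3LYP-D3(BJ)/def2-SVP in the gas phase, in electronic energy, above the complex of the two partners.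

Now return to the same two pairs, N6 with C5 and N1 with C7. At 97% of the stretch of the path in which the bonds change the electronic energy at B3LYP-D3(BJ)/def2-SVP in the gas phase is 41.6 kcal/mol below the complex of the two partners, with N6-C5 at 1.48 Å (bond order 1.11), N1-C7 at 1.38 Å (1.28).

The path goes on beyond the point at 97% of that stretch: the energy there is still 16.8 kcal/mol above the minimum at the product end of the path. In the calculation the step has a reaction energy of -58.4 kcal/mol at B3LYP-D3(BJ)/def2-SVP in the gas phase, in electronic energy, between the minima at the two ends of the path.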